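`C[C:1](O)=[O:2].C[C:8]#[C:9]N`

Let us start with the bonds. C1-C9 forms and O2-C8 forms; those are the two new bonds. The carbonyl bond C1-O2 drops to a single bond, and the triple bond C9-C8 drops to a double bond. We write the carboxylic acid as `C[C:1](O)=[O:2]` and the aminoalkyne as `C[C:8]#[C:9]N`. C1 carries a methyl group and a hydroxyl group, C9 carries the amino group, C8 carries a methyl group. Joining carbon to carbon and oxygen to carbon gives `C[C:8]1=[C:9](N)[C:1](C)(O)[O:2]1`, a ring of four atoms as drawn, with the hydroxyl group still on C1.

At the saddle point the reacting atoms C1, O2, C8 and C9 form a ring of four atoms. The geometries, saddle point and minima alike, come from optimisation at B3LYP-D3(BJ)/def2-SVP in the gas phase; every other level we discuss is a single point on those structures.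

Now we need energies, and with them a convention: barriers are counted from the separated molecules; unless something else is named they are given in electronic energy, in the gas phase, at B3LYP-D3(BJ)/def2-SVP.

What do we want to know? How does the barrier of this step differ when we leave the geometry's own level for another one? And what does the dispersion term contribute within the first level?

We take the dispersion term to begin with: at B3LYP-D3(BJ)/def2-SVP, in electronic energy, the D3(BJ) dispersion term lowers the barrier, counted from the separated molecules, by 5.8 kcal/mol. Then we turn to the next level on our list, where in electronic energy in the gas phase, the change from B3LYP-D3(BJ)/def2-SVP to M06-2X/def2-TZVP//B3LYP-D3(BJ)/def2-SVP raises the barrier, counted from the separated molecules, by 5.7 kcal/mol. For the remaining level, in electronic energy in the gas phase, the change from B3LYP-D3(BJ)/def2-SVP to ωB97M-V/def2-TZVP//B3LYP-D3(BJ)/def2-SVP raises the barrier, counted from the separated molecules, by 2.3 kcal/mol.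

With the shifts on the board we write the barriers themselves next to them. At the geometry's own level the calculation finds a 50.9 kcal/mol barrier in electronic energy above the separated molecules at B3LYP-D3(BJ)/def2-SVP in the gas phase. Leaving out the dispersion term, we have a 56.7 kcal/mol barrier in electronic energy above the separated molecules at B3LYP/def2-SVP//B3LYP-D3(BJ)/def2-SVP in the gas phase. The next entry is a 56.6 kcal/mol barrier in electronic energy above the separated molecules at M06-2X/def2-TZVP//B3LYP-D3(BJ)/def2-SVP in the gas phase. The final entry on the board is a 53.2 kcal/mol barrier in electronic energy above the separated molecules at ωB97M-V/def2-TZVP//B3LYP-D3(BJ)/def2-SVP in the gas phase.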